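`FC(F)(F)C[C:8]#[CH:2].C[BH:9]C`

Two bonds have to be made, C2-B9 and C8-H9, and one has to be broken, B9-H9, in `FC(F)(F)C[C:8]#[CH:2].C[BH:9]C>>C[B:9](C)/[CH:2]=[CH:8]/CC(F)(F)F`. The step drawn here, read from left to right, is a hydroboration of an alkyne by a free monomeric borane, boron and hydrogen adding to one side over four centres.

On the left stand two molecules. In `[CH:2]#[C:8]CC(F)(F)F` a triple bond joins C2, the terminal carbon with its own hydrogen, to C8, and C8 carries a methylene group that bears the trifluoromethyl group. In `C[BH:9]C` the boron atom B9 carries two methyl groups and the hydrogen H9.

On the right stands one molecule, `C[B:9](C)/[CH:2]=[CH:8]/CC(F)(F)F`. There B9 is bonded to C2 and to its two methyl groups, and the former H9 is bonded to C8. C2-C8 is drawn as a double bond, with B9 and H9 on the same side of it. C8 carries no hydrogen on the left and one on the right; C2 keeps its own hydrogen on both sides. The methyl groups on B9 and the trifluoromethyl group keep their bonds. The four atoms to watch are therefore B9, H9, C2 and C8.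

Two conventions hold for what comes. The level is B3LYP-D3(BJ)/def2-SVP in the gas phase and the energies are given in electronic energy, unless something else is named; a barrier is counted from the complex of the two partners. The bond orders are of Wiberg's kind, in the IAO basis.

The path runs from the left of the reaction to the right, and the bonds to read along it are C2-B9, C8-H9 and B9-H9. In the calculation, 3% into the stretch of the path in which the bonds change, the electronic energy at B3LYP-D3(BJ)/def2-SVP in the gas phase stands at 2.8 kcal/mol above the complex of the two partners; C2-B9 is 2.29 Å long (bond order 0.18), C8-H9 is 2.39 Å long (0.01), B9-H9 is 1.22 Å long (0.94).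

Where does the transition state lie on this path? The transition state comes at 33% of the stretch of the path in which the bonds change.

How high is the barrier at that point? The calculation finds a barrier of 6.4 kcal/mol in electronic energy above the complex of the two partners at B3LYP-D3(BJ)/def2-SVP in the gas phase. Right beside it stands a barrier of 7.2 kcal/mol in electronic energy above the complex of the two partners at ωB97M-V/def2-TZVP//B3LYP-D3(BJ)/def2-SVP in the gas phase.

What do the bonds C2-B9, C8-H9 and B9-H9 look like at the transition state? In the computed path, 33% into the stretch of the path in which the bonds change, the electronic energy at B3LYP-D3(BJ)/def2-SVP in the gas phase stands at 6.4 kcal/mol above the complex of the two partners; C2-B9 is 1.78 Å long (bond order 0.54), C8-H9 is 1.85 Å long (0.12), B9-H9 is 1.25 Å long (0.76).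

How far have the bond changes come there, judged over all three? Judged by how far the bond changes have come at the transition state, 28% on average (under 40% early, over 60% late), the transition state is early; the per cent of the stretch says where it lies on the way, which is another measure.

Along the path the bonds change in one stage. Then H9 is the atom to look at, with its bonds to B9 and to C8. Next, 51% into the stretch of the path in which the bonds change, the electronic energy at B3LYP-D3(BJ)/def2-SVP in the gas phase stands at 5.2 kcal/mol below the complex of the two partners; C2-B9 is 1.61 Å long (bond order 0.85), C8-H9 is 1.22 Å long (0.59), B9-H9 is 1.43 Å long (0.30).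

At 51% of that stretch the path is not yet at its end: the energy there lies 46.2 kcal/mol above the minimum at the product end of the path. The step carries a -51.4 kcal/mol reaction energy in electronic energy between the minima at the two ends of the path at B3LYP-D3(BJ)/def2-SVP in the gas phase.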